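`Cl[C:3]1=[CH:8][CH:4]=[CH:9]CC1.NC(=O)[CH:7]=[CH2:1]`

Student: When a paper quotes a barrier for this cycloaddition, how far does the number depend on the level named beside it?

Tutor: Begin with the ring of atoms in which the bonds change. At the saddle point the reacting atoms C1, C7, C9, C4, C8 and C3 form a ring of six, in the exo arrangement, with the amide carbonyl group s-cis to the C1-C7 double bond. The diene is `Cl[C:3]1=[CH:8][CH:4]=[CH:9]CC1`, a six-membered carbocycle that carries chlorine on C3. Its partner is the acrylamide `NC(=O)[CH:7]=[CH2:1]`, whose methylene end is C1 and whose C7 bears the amide group. Read the product, `NC(=O)[C@@H:7]1[C@@H:9]2CC[C@@:3](Cl)([CH:8]=[CH:4]2)[CH2:1]1`, against these two. C3-C1 forms and C9-C7 forms. C3-C8 drops to a single bond, C4-C9 drops to a single bond, and C1-C7 drops to a single bond. C8-C4 rises to a double bond. The chlorine ends on a bridgehead carbon of the bicyclic product, and the amide group stays on C7.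

That is what the drawings tell. How high is the climb to this saddle point, and what do other levels say of it? One convention is needed here: what follows is electronic energy at B3LYP-D3(BJ)/def2-SVP in the gas phase wherever nothing else is named, with each barrier counted from the separated molecules. The saddle point and the minima on both sides were optimised there, and every other level is a single point on those structures.

For the step at the geometry's own level the calculation finds an 11.1 kcal/mol barrier in electronic energy above the separated molecules at B3LYP-D3(BJ)/def2-SVP in the gas phase. The energy of the product side enters as a reaction energy in electronic energy between the separate, relaxed molecules of the two sides at B3LYP-D3(BJ)/def2-SVP in the gas phase that comes to -37.6 kcal/mol.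

Now take the other levels by their names, starting with a change of basis set alone. There the result is an 11.0 kcal/mol barrier in electronic energy above the separated molecules at B3LYP-D3(BJ)/6-31G(d)//B3LYP-D3(BJ)/def2-SVP in the gas phase. As for the shift, going from B3LYP-D3(BJ)/def2-SVP to B3LYP-D3(BJ)/6-31G(d)//B3LYP-D3(BJ)/def2-SVP, in electronic energy in the gas phase, moves the barrier, counted from the separated molecules, by 0.1 kcal/mol, which counts as about the same.

Next come the two levels whose names lack the dispersion label. One of them yields a 22.9 kcal/mol barrier in electronic energy above the separated molecules at B3LYP/def2-SVP//B3LYP-D3(BJ)/def2-SVP in the gas phase. Against the starting level, going from B3LYP-D3(BJ)/def2-SVP to B3LYP/def2-SVP//B3LYP-D3(BJ)/def2-SVP, in electronic energy in the gas phase, raises the barrier, counted from the separated molecules, by 11.8 kcal/mol. The other yields a 22.8 kcal/mol barrier in electronic energy above the separated molecules at B3LYP/6-31G(d)//B3LYP-D3(BJ)/def2-SVP in the gas phase. Here going from B3LYP-D3(BJ)/def2-SVP to B3LYP/6-31G(d)//B3LYP-D3(BJ)/def2-SVP, in electronic energy in the gas phase, raises the barrier, counted from the separated molecules, by 11.8 kcal/mol.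

Two levels remain. For the one, going from B3LYP-D3(BJ)/def2-SVP to M06-2X/6-31G(d)//B3LYP-D3(BJ)/def2-SVP, in electronic energy in the gas phase, raises the barrier, counted from the separated molecules, by 2.6 kcal/mol. For the other, going from B3LYP-D3(BJ)/def2-SVP to ωB97X-D/def2-SVP//B3LYP-D3(BJ)/def2-SVP, in electronic energy in the gas phase, raises the barrier, counted from the separated molecules, by 5.2 kcal/mol.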